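The reactant `CC[CH2:1]/[C:7](F)=[CH:11]\[CH:10]=[CH:5]/[CH:2]=[CH2:4]` has an ethyl group and two hydrogens, one of them named H1, on the methylene carbon C1, and C1 is joined to C7, which carries a fluorine. The product is `CC/[CH:1]=[C:7](F)/[CH:11]=[CH:10]\[CH:5]=[CH:2]/[CH3:4]`. The step drawn here, read from left to right, is a [1,7]-sigmatropic hydrogen shift. The reactant is an open chain whose reacting stretch runs through seven carbons in the sequence C1, C7, C11, C10, C5, C2, C4, with the ethyl group beyond C1. Double and single bonds alternate along that stretch: C7-C11, C10-C5 and C2-C4 are drawn double, and C1-C7, C11-C10 and C5-C2 are drawn single. C1 is the saturated end of the stretch, and C4 is a terminal methylene carbon with two hydrogens and no other group. Fluorine is the one heteroatom in the molecule. C11, C10, C5 and C2 each bear one hydrogen and no substituent. One bond breaks and one forms: H1-C1 breaks, and the new bond H1-C4 forms at the other end of the stretch. No carbon-carbon bond forms or breaks, but the six carbon-carbon bonds of the stretch all change order. C1-C7 rises to a double bond, C11-C10 rises to a double bond, and C5-C2 rises to a double bond. C7-C11 drops to a single bond, C10-C5 drops to a single bond, and C2-C4 drops to a single bond. In the product, C4 is the carbon of a methyl group, C1 bears the ethyl group and one hydrogen, and the double-bond partner of the fluorine-bearing C7 is C1. Counted from the reactant at its lowest located minimum; in this class one molecule passes through the saddle point; all at B3LYP-D3(BJ)/def2-SVP in the gas phase, the geometries and harmonic frequencies too. Added here is the change in zero-point energy, the energy that a molecule's vibrations keep even at absolute zero. This reaction's barrier: 22.6 kcal/mol in electronic energy, 19.7 kcal/mol with zero-point energy; the correction is -2.9 kcal/mol. Over 333 counted reactions of the class: a median of -2.6 kcal/mol, -3.0 kcal/mol to -2.2 kcal/mol for four in five. What to try on a further reaction of the class: take off 2.6 kcal/mol, allow a margin of 0.4 kcal/mol; at least four cases in five stayed inside that. Here: 20.0 kcal/mol with the median correction, 19.7 kcal/mol by the calculation: 0.3 kcal/mol apart, inside the margin.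

How often such an estimate holds was counted on some computed cases of the class; for further cases it may hold less often.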